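Look at the ring on the left of this reaction: `Fc1ccc([C:2]2=[CH:5][CH:9]=[CH:4][C@@H:6]2[SiH3:7])cc1>>Fc1ccc([C@@:2]2([SiH3:7])[CH:5]=[CH:9][CH:4]=[CH:6]2)cc1`. The ring has five carbon atoms. C6 carries the silyl group, Si7, and one hydrogen. Right next to it, C2 carries the fluorophenyl group and belongs to the C2-C5 double bond. C9-C4 is the other double bond of the ring. On the right, C2 carries both the silyl group and the fluorophenyl group.

What has to change? Si7-C2 forms and Si7-C6 breaks. C6-C4 rises to a double bond, and so does C5-C9. C2-C5 drops to a single bond, and so does C9-C4. The step drawn here, read from left to right, is a [1,5]-sigmatropic shift of a silyl group around a cyclopentadiene ring.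

Before any number, what would you expect from these structures? The forecaster reasoned that silicon would bridge C6 and C2 at once. The forecaster thought that long polarizable bonds and vacant orbitals on silicon would allow this. That bridge should keep the barrier below what a hydrogen or an alkyl group would need. The forecaster expected an extra cost at C2 because that carbon should become quaternary and should begin to lose its aryl conjugation. And the energy of the step? The forecaster assumed that the diene would count the same on both sides. It reasoned that the aryl ring would be conjugated in the reactant and out of conjugation in the product. It concluded that the reactant should be the stabler isomer and that the step should cost energy.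

So how high is the climb? The level is ωB97M-V/def2-TZVP//B3LYP-D3(BJ)/def2-SVP in the gas phase and the energies are given in electronic energy, unless something else is named; a barrier is counted from the reactant at its lowest located minimum. The calculation places the saddle point at a 14.5 kcal/mol barrier in electronic energy above the reactant at its lowest located minimum at ωB97M-V/def2-TZVP//B3LYP-D3(BJ)/def2-SVP in the gas phase. The blind forecast of 16.0 kcal/mol for the barrier in electronic energy above the reactant at its lowest located minimum at ωB97M-V/def2-TZVP//B3LYP-D3(BJ)/def2-SVP in the gas phase was 1.5 kcal/mol too high, which counts as a hit.

Now keep the geometries and change the method. With the saddle point and the minima on both sides kept as optimised at B3LYP-D3(BJ)/def2-SVP, the barrier in electronic energy above the reactant at its lowest located minimum in the gas phase comes to 17.1 kcal/mol at B3LYP-D3(BJ)/def2-SVP, 16.6 kcal/mol at B3LYP-D3(BJ)/def2-TZVP, 16.4 kcal/mol at ωB97X-D/6-311+G(d,p) and 14.5 kcal/mol at ωB97M-V/def2-TZVP. Measure two of these against the level of the geometry itself. Going from B3LYP-D3(BJ)/def2-SVP to B3LYP-D3(BJ)/def2-TZVP//B3LYP-D3(BJ)/def2-SVP, in electronic energy in the gas phase, moves the barrier, counted from the reactant at its lowest located minimum, by 0.5 kcal/mol, which counts as about the same. Then comes the second comparison: going from B3LYP-D3(BJ)/def2-SVP to ωB97X-D/6-311+G(d,p)//B3LYP-D3(BJ)/def2-SVP, in electronic energy in the gas phase, moves the barrier, counted from the reactant at its lowest located minimum, by 0.7 kcal/mol, which counts as about the same.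

Last, what does a surrounding medium do? Going from the gas phase to a conductor-like polarizable continuum model of acetonitrile at B3LYP-D3(BJ)/def2-SVP, in electronic energy, moves the barrier, counted from the reactant at its lowest located minimum, by 0.1 kcal/mol, which counts as about the same. Take the second model of that solvent: going from the gas phase to the SMD (solvation model based on density) continuum model of acetonitrile at B3LYP-D3(BJ)/def2-SVP, in electronic energy, moves the barrier, counted from the reactant at its lowest located minimum, by 0.2 kcal/mol, which counts as about the same. Now you change the solvent. Going from the gas phase to a conductor-like polarizable continuum model of toluene at B3LYP-D3(BJ)/def2-SVP, in electronic energy, moves the barrier, counted from the reactant at its lowest located minimum, by 0.0 kcal/mol, which counts as about the same. Its second model completes the set: going from the gas phase to the SMD (solvation model based on density) continuum model of toluene at B3LYP-D3(BJ)/def2-SVP, in electronic energy, moves the barrier, counted from the reactant at its lowest located minimum, by 0.2 kcal/mol, which counts as about the same.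

Where does the step lead? The path has a 5.5 kcal/mol reaction energy in electronic energy between the minima at the two ends of the path at ωB97M-V/def2-TZVP//B3LYP-D3(BJ)/def2-SVP in the gas phase. The calculation also has a 7.7 kcal/mol reaction energy in electronic energy between the minima at the two ends of the path at B3LYP-D3(BJ)/def2-SVP in the gas phase. The two sides have a 5.5 kcal/mol reaction energy in electronic energy between the separate, relaxed molecules of the two sides at ωB97M-V/def2-TZVP//B3LYP-D3(BJ)/def2-SVP in the gas phase. The blind forecast of 4.0 kcal/mol for the reaction energy in electronic energy between the separate, relaxed molecules of the two sides at ωB97M-V/def2-TZVP//B3LYP-D3(BJ)/def2-SVP in the gas phase was 1.5 kcal/mol too low, which counts as a hit.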